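The bonds that have to be made and broken are read from the labelled reaction `C1O[C:7]1=[CH2:5].[H]/N=C\[NH:6][CH3:2]>>[H]/N=C\[N:6]=[CH2:2].C1O[CH:7]1[CH3:5]`. The steps classed with this one are steps that start from two molecules, taken from a public data set and computed anew; they share one pattern of bonds with it: two carbon-hydrogen bonds form, a carbon-hydrogen bond breaks, a hydrogen-nitrogen bond breaks, a carbon-nitrogen single bond becomes a double bond and a carbon-carbon double bond becomes a single bond. In the steps of one class the same bonds change and the same ones share an atom; the members have at most 10 non-hydrogen atoms. C5-H2 and C7-H6 form, while H2-C2 and H6-N6 break: H2 passes from C2 to C5, and H6 passes from N6 to C7. The molecule `[CH2:5]=[C:7]1CO1` is a three-membered ring of one oxygen and two carbons. Its ring carbon C7 is bonded to the ring oxygen and to the ring methylene carbon, and it carries C5 as an exocyclic methylene end through the double bond C7-C5. The other molecule, `[H]/N=C\[NH:6][CH3:2]`, is an amidine. Its nitrogen N6 bears H6, the methyl carbon C2 and the amidine carbon, and that carbon has a double bond to a terminal nitrogen with a hydrogen of its own. H2 is one of the three hydrogens of the methyl group at C2. C2-N6 rises to a double bond, and C7-C5 drops to a single bond. At the saddle point the reacting atoms C5, H2, C2, N6, H6 and C7 form a ring of six atoms. The products are `[H]/N=C\[N:6]=[CH2:2]`, in which C2 is a methylene end on N6, and `[CH3:5][CH:7]1CO1`, in which C7 bears the former H6 and C5 is a methyl carbon. Gas phase, electronic energies, barriers from the separated molecules; the geometries come from B3LYP-D3(BJ)/def2-SVP. Between M06-2X/def2-TZVP and ωB97M-V/def2-TZVP this step's barrier moves by +0.7 kcal/mol: from 53.9 kcal/mol to 54.6 kcal/mol. The 62 steps of its class computed alike show +0.6 kcal/mol in the median for that change, eight of ten between -0.1 kcal/mol and +1.1 kcal/mol: this step lies inside that span. The class moves by +0.6 kcal/mol in the median, by less than its allowance; on a single step the median may help or not; what carries over to a next step computed alike is the barrier at M06-2X/def2-TZVP plus the class's median, with an allowance of 0.7 kcal/mol, as an estimate of the barrier at ωB97M-V/def2-TZVP: eight of ten or more of the counted steps lay inside. This step itself: 53.9 kcal/mol at M06-2X/def2-TZVP against 54.6 kcal/mol at ωB97M-V/def2-TZVP, 0.7 kcal/mol apart; with the median added 54.5 kcal/mol, 0.1 kcal/mol apart: within the allowance. The 62 steps counted include this step.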